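Seeing the spiro compound `O[C@H]1C[C@:9]2([CH2:7]N2)[CH2:3]1` beside the ring-opened amine `[CH3:7]N[C:9]1=[CH:3][C@@H](O)C1`, the forecaster thought of a hydrogen shift through a cramped arrangement of four centres. The structures themselves fix the bookkeeping. In the reactant a three-membered ring of nitrogen, C7 and C9 shares the atom C9 with a four-membered carbon ring that carries a hydroxyl group. C3 is a ring neighbour of C9 and bears H3. In the product C7 has become the methyl group on nitrogen, and C9 and C3 are joined by a double bond inside the four-membered ring. The labelled reaction is `O[C@H]1C[C@@:9]2(N[CH2:7]2)[CH2:3]1>>O[C@H]1C[C:9](N[CH3:7])=[CH:3]1`. Thus C9-C7 breaks, C3-H3 breaks, C7-H3 forms, and C9-C3 rises to a double bond.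

The forecaster reasoned that H3 would have to cross over the bond between C3 and C9 to reach C7 while that carbon swings away. It reasoned that a shift of this kind should suffer from poor orbital overlap. The forecaster expected opening of the small ring and donation from the nitrogen lone pair toward C9 to ease the climb somewhat, but it thought that the four-membered ring would resist the flattening of C3. The barrier was guessed from the balance of these effects. For the geometry, the forecaster argued that the step should release energy, so that H3 would sit closer to C3 than to C7 at the saddle point. Both distances were expected to be stretched beyond ordinary bonds to hydrogen. The forecaster judged that bond breaking and hydrogen transfer would each be about midway, and it concluded that the transition state should be called central.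

The optimised saddle point is a ring of four reacting atoms, H3, C3, C9 and C7, and it has a single imaginary frequency of 1762i cm-1. The bond that gives up the hydrogen starts with C3-H3 at 1.10 Å at the reactant end of the path, and the saddle point has C3-H3 at 1.51 Å at the transition state. On this breaking bond, the forecast of 1.32 Å for C3-H3 was 0.19 Å too short. The bond that receives the hydrogen is found with C7-H3 at 1.67 Å and ends with C7-H3 at 1.11 Å at the product end of the path. The blind forecast of 1.50 Å for C7-H3 at the transition state was 0.17 Å too short. The breaking carbon-carbon bond goes from C9-C7 at 1.48 Å at the reactant end of the path to C9-C7 at 1.83 Å at the transition state. In the vibration that carries the system over the top, of the stretching of the three forming and breaking bonds in the imaginary mode, C7-H3 makes up 52%, and of the stretching of the three forming and breaking bonds in the imaginary mode, C3-H3 makes up 48%.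

How far has each bond come? A convention is needed here: by bond order is meant the Wiberg bond order in the IAO basis, by charge the IAO charge, at B3LYP-D3(BJ)/def2-SVP. In these terms C3-H3 has covered 75% of the way to its product bond order at the transition state, and C9-C7 has covered 64% of the way to its product bond order. For the new bond to hydrogen, C7-H3 has covered 19% of the way to its product bond order. The migrating atom carries 0.12 e on H3 at the reactant end of the path and 0.29 e on H3 at the transition state. Over the whole set, on average the three forming and breaking bonds stand at 52% of their change in bond order. As to the position of the saddle point on the path, the blind forecast that the transition state would be central holds: this is a central transition state.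

The height of the saddle point remains. The convention for energies is this: unless something else is named, an energy here is an electronic energy at M06-2X/def2-TZVP on geometries from B3LYP-D3(BJ)/def2-SVP in the gas phase, and a barrier is counted from the minimum at the reactant end of the path. Between the two minima lies a -6.6 kcal/mol reaction energy in electronic energy between the minima at the two ends of the path at M06-2X/def2-TZVP//B3LYP-D3(BJ)/def2-SVP in the gas phase. The calculation finds a 96.8 kcal/mol barrier in electronic energy above the minimum at the reactant end of the path at M06-2X/def2-TZVP//B3LYP-D3(BJ)/def2-SVP in the gas phase. Against that value, the blind forecast of 52.0 kcal/mol for the barrier in electronic energy above the minimum at the reactant end of the path at M06-2X/def2-TZVP//B3LYP-D3(BJ)/def2-SVP in the gas phase was 44.8 kcal/mol too low.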